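The reacting atoms form a ring of five atoms at the transition state, and a sceptic asks at once which atoms those are. The drawing names them: `Cl[C:9]#[N+:3][O-:6].CN(C)C(=O)[C:4]#[N:2]>>CN(C)C(=O)[c:4]1[o:6][n:3][c:9](Cl)[n:2]1`. Read it atom by atom. On the left, in `Cl[C:9]#[N+:3][O-:6]`, chlorine stands on C9, C9 is triple-bonded to N3, and N3 is bonded to O6; N3 carries a positive formal charge and O6 a negative one. In `CN(C)C(=O)[C:4]#[N:2]` the dimethylamide group stands on C4, and C4 is triple-bonded to N2. So C9, N3 and O6 belong to one molecule, C4 and N2 to the other.

The step drawn here, read from left to right, is a 1,3-dipolar cycloaddition of a nitrile oxide to a nitrile.

On the right, in `CN(C)C(=O)[c:4]1[o:6][n:3][c:9](Cl)[n:2]1`, the ring runs from C4 to O6, N3, C9, N2 and back to C4. Chlorine is still on C9, and the dimethylamide group is still on C4. C9-N2 forms and O6-C4 forms: those are the two new bonds. C9-N3 and N2-C4 are triple bonds on the left and ring bonds on the right. The drawing gives a start and a finish and nothing on the way between them, and that way is what needs checking.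

A number needs its terms stated: barriers are counted from the complex of the two partners; unless something else is named they are given in electronic energy, in the gas phase, at B3LYP-D3(BJ)/def2-SVP. The bond orders are of Wiberg's kind, in the IAO basis.

Take the atoms of the two new bonds: how far apart are C9 and N2, and O6 and C4, near the start of the stretch? 2% into the stretch of the path in which the bonds change, the electronic energy at B3LYP-D3(BJ)/def2-SVP in the gas phase stands at 8.1 kcal/mol above the complex of the two partners; C9-N2 is 2.35 Å long (bond order 0.08), O6-C4 is 2.55 Å long (0.06).

Where on the path does the transition state lie? The transition state comes at 28% of the stretch of the path in which the bonds change. How high does it stand? The calculation gives a 12.9 kcal/mol barrier in electronic energy above the complex of the two partners at B3LYP-D3(BJ)/def2-SVP in the gas phase. Right beside it stands a 15.3 kcal/mol barrier in electronic energy above the complex of the two partners at ωB97M-V/def2-TZVP//B3LYP-D3(BJ)/def2-SVP in the gas phase. How far have the two forming bonds come there? The two forming bonds have made 21% of their change in bond order at the transition state, on average: by that measure (under 40% early, over 60% late) it is early; where it lies on the way, in per cent of the stretch, is another measure.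

Do C9-N2 and O6-C4 change together, or one after the other? Along the path O6-C4 lags behind C9-N2. At what point on the stretch is each of them half changed? C9-N2 is half changed at 46% of the stretch of the path in which the bonds change, and O6-C4 is half changed at 66% of that stretch. The path has a single stage.

Back to C9-N2 and O6-C4 for one more check: how long are they near the close of the stretch, and what bond orders do they carry? 97% into the stretch of the path in which the bonds change, the electronic energy at B3LYP-D3(BJ)/def2-SVP in the gas phase stands at 43.7 kcal/mol below the complex of the two partners; C9-N2 is 1.40 Å long (bond order 1.18), O6-C4 is 1.47 Å long (1.03).

Careful: the point at 97% of that stretch is not the path's end: its energy stands 9.2 kcal/mol above the minimum at the product end of the path. For the whole step, the calculation finds a reaction energy in electronic energy between the minima at the two ends of the path at B3LYP-D3(BJ)/def2-SVP in the gas phase that comes to -52.9 kcal/mol.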